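`C[C:6]([CH:4]=[CH2:9])=[CH2:5].CC(=O)/[CH:1]=[CH:7]/Cl`

Let us write down what has to happen. We need C9-C7 to form and C5-C1 to form, and with those two new bonds C1, C5, C6, C4, C9 and C7 become a six-membered ring. Along the way C4-C6 rises to a double bond, while C9-C4, C6-C5 and C7-C1 each drop to a single bond. Nothing breaks outright.

We run this twice, with the same partner `CC(=O)/[CH:1]=[CH:7]/Cl` each time. The diene is `[CH2:9]=[CH:4][C:6](=[CH2:5])C` in the methyl member and `[CH2:9]=[CH:4][C:6](=[CH2:5])C(F)(F)F` in the trifluoromethyl member. The one thing we alter is the group on C6. That atom makes neither of the new bonds itself, but it stands right next to C5, one end of C5-C1. The other new bond, C9-C7, lies at the opposite end of the diene.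

What does this one swap do to the barrier? What do C5-C1 and C9-C7 look like at each transition state? And where does each step end?

Let us take the energies to begin with: unless something else is named, an energy here is an electronic energy at ωB97M-V/def2-TZVP on geometries from B3LYP-D3(BJ)/def2-SVP in the gas phase, and a barrier is counted from the separated molecules. In the calculation, going from the methyl member to the trifluoromethyl member lowers the barrier in electronic energy above the separated molecules at ωB97M-V/def2-TZVP//B3LYP-D3(BJ)/def2-SVP in the gas phase by 1.2 kcal/mol, from 16.8 kcal/mol to 15.6 kcal/mol.

Now we go to the transition states, with one convention on the board: charges are IAO charges and bond orders are Wiberg bond orders in the IAO basis, at B3LYP-D3(BJ)/def2-SVP. The group stands beside C5, and our attention goes to C5-C1. Here C5-C1 at the transition state of the trifluoromethyl member, 2.38 Å, is shorter than that bond at the transition state of the methyl member, 2.45 Å. Then we walk to the other end of the diene, to C9-C7. The optimised structures have it that C9-C7 at the transition state of the methyl member, 2.08 Å, is shorter than that bond at the transition state of the trifluoromethyl member, 2.17 Å.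

Now we set the two new bonds against each other within each member, beginning with the methyl one. We find that at the transition state of the methyl member, C9-C7 is further along than C5-C1. Turning to the trifluoromethyl member, C5-C1 at the transition state of the trifluoromethyl member, 2.38 Å, is longer than C9-C7, 2.17 Å. And where on the path do these saddle points stand? The transition state is early in both members.

We also check the four atoms at the ends of the new bonds, C9, C5, C7 and C1. The two members are about the same in the charge on C9, the charge on C5, the charge on C7 and the charge on C1, all at the transition state.

Where does each step end, once the ring is closed? The computed result is that the reaction energy in electronic energy between the separate, relaxed molecules of the two sides at ωB97M-V/def2-TZVP//B3LYP-D3(BJ)/def2-SVP in the gas phase for the methyl member, -49.0 kcal/mol, is higher than that for the trifluoromethyl member, -51.7 kcal/mol.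

A second pair of computed barriers stands beside the first: the barrier in electronic energy above the separated molecules at B3LYP-D3(BJ)/def2-SVP in the gas phase for the methyl member, 9.9 kcal/mol, is higher than that for the trifluoromethyl member, 8.5 kcal/mol.

Which C9-C7 distance goes with which barrier in this pair?

In this pair the lower barrier in electronic energy above the separated molecules at ωB97M-V/def2-TZVP//B3LYP-D3(BJ)/def2-SVP in the gas phase goes with the longer C9-C7 distance at the transition state.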